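The question: which bonds change, in what order, and how high is the barrier in the reaction `C[C:7]1=[CH:9][CH:11]=[C:4](C2OCCO2)[CH2:10][CH2:6]1.Cl[C:12]#[CH:2]>>C[c:7]1[cH:9][cH:11][c:4](C2OCCO2)[cH:10][cH:6]1.Cl[CH:12]=[CH2:2]`?

As drawn, from left to right, this step is a transfer of two hydrogens from a cyclohexadiene to an alkyne, drawn as one step.

The answer starts at the reactant end of the path, with the two molecules as drawn. The first is a six-membered ring. C7 carries a methyl group and is doubly bonded to C9. C11 is doubly bonded to C4, and C4 carries a five-membered ring with two oxygens. C9 and C11 are joined by a single bond. The remaining ring atoms, C10 and C6, are saturated and bonded to each other, and each carries two hydrogens. On C10 the hydrogen that moves is H10; on C6 it is H6. The second molecule is a two-carbon chain with a triple bond, in which C12 bears the chlorine and C2 bears a hydrogen.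

Comparing the two sides of the drawing fixes the bonds that must change. H10 goes from C10 to C2: H10-C10 breaks and H10-C2 forms. H6 goes from C6 to C12: C6-H6 breaks and H6-C12 forms. So two bonds form and two break. On the product side the six-membered ring is a benzene ring that keeps the methyl group and the five-membered ring, and C2 and C12 are joined by a double bond, with the chlorine on C12.

Now the path itself. The level is B3LYP-D3(BJ)/def2-SVP in the gas phase, the energies are given in electronic energy and a barrier is counted from the complex of the two partners, unless something else is named. Bond orders are Wiberg bond orders in the IAO basis.

The atoms to watch are H10 and H6. In the calculation, at 5% of the stretch of the path in which the bonds change, the electronic energy at B3LYP-D3(BJ)/def2-SVP in the gas phase is 15.3 kcal/mol above the complex of the two partners, with H10-C2 at 1.88 Å (bond order 0.06), H6-C12 at 1.93 Å (0.05), H10-C10 at 1.10 Å (0.87), C6-H6 at 1.11 Å (0.88).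

Where does the transition state lie? The transition state lies at 45% of the stretch of the path in which the bonds change. The saddle point stands at a barrier of 26.7 kcal/mol at B3LYP-D3(BJ)/def2-SVP in the gas phase, in electronic energy, above the complex of the two partners. Beside it stands a barrier of 35.8 kcal/mol at ωB97M-V/def2-TZVP//B3LYP-D3(BJ)/def2-SVP in the gas phase, in electronic energy, above the complex of the two partners.

How far have the bond changes come at this point? Judged by how far the bond changes have come at the transition state, 32% on average (under 40% early, over 60% late), the transition state is early; the per cent of the stretch says where it lies on the way, which is another measure.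

How do the two bonds of H10 compare at the transition state? At the transition state, H10-C10 and H10-C2 are about equally far along.

And the two bonds of H6? C6-H6 and H6-C12 are about equally far along at the transition state.

Do the bonds change together or one after the other? Along the path H10-C10 and C6-H6 change together, and along the path H6-C12 and H10-C2 change together. Along the path the bonds change in one stage.

Then C2 and C12 are the atoms to look at. Here, at 73% of the stretch of the path in which the bonds change, the electronic energy at B3LYP-D3(BJ)/def2-SVP in the gas phase is 10.1 kcal/mol below the complex of the two partners, with H10-C2 at 1.11 Å (bond order 0.82), H6-C12 at 1.10 Å (0.82), H10-C10 at 1.69 Å (0.11), C6-H6 at 1.65 Å (0.12).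

From the point at 73% of that stretch the energy has 49.2 kcal/mol yet to fall to the minimum at the product end of the path. The step as a whole has a reaction energy of -59.3 kcal/mol at B3LYP-D3(BJ)/def2-SVP in the gas phase, in electronic energy, between the minima at the two ends of the path.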